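Methyl groups sit on both reacting carbons in `C=[C:9](C)[N+:5](=C)/C(N)=[C-:3]/C>>C=[C:9](C)/[C:3](C)=C(/N)[N:5]=C`. Sorted by what happens to the bonds, this step stands with steps that start from one molecule, from a public data set, recomputed at one level, in which likewise a carbon-carbon bond forms and a carbon-nitrogen bond breaks. The class takes in which changing bonds share an atom and leaves out all else in a structure; in size the members go up to 10 non-hydrogen atoms. The reactant is one neutral molecule that carries two formal charges. N5 bears the positive charge and has three neighbours: C9, a methylene carbon joined to it by a double bond, and a carbon that also carries the amino group. This amino-bearing carbon is joined by a double bond to C3, which bears the negative charge and a methyl group. One carbon atom therefore stands between N5 and C3. C9 carries a methyl group and a methylene end attached by a double bond, and its remaining bond runs to N5. The two bonds that change meet at C9: C9-N5 breaks and C3-C9 forms. The new C3-C9 bond makes C3 a neutral carbon with three neighbours: C9, its methyl group and the amino-bearing carbon. N5 is now a neutral nitrogen with two neighbours, the methylene carbon and the amino-bearing carbon, and the product has no formal charges. B3LYP-D3(BJ)/def2-SVP for energies, geometries and harmonic frequencies alike, an ideal gas at 298.15 K and 1 atm; in this class one molecule passes through the saddle point, and barriers count from the minimum at the reactant end of the path. Zero-point energy, thermal enthalpy and entropy all change on the way up; the first two changes, and minus the temperature times the third, make the electronic barrier a free energy of activation. This step's barrier: 11.0 kcal/mol in electronic energy, 9.8 kcal/mol in free energy; the correction is -1.2 kcal/mol. Counted over 135 of the class's steps, the correction has a median of -1.6 kcal/mol; the middle four fifths reach from -3.1 kcal/mol to -0.2 kcal/mol; the step told here lies inside that range. The rule to carry over: electronic barrier less 1.6 kcal/mol gives the barrier in free energy, within 1.5 kcal/mol for at least four in five counted steps. What the median correction gives here, 9.4 kcal/mol, misses the computed 9.8 kcal/mol by 0.4 kcal/mol: inside the margin.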